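You have two methyl groups and a hydrogen on one nitrogen, a phenyl ring on the other nitrogen, a sulfur on the carbon between them, and one water molecule alongside: `C[NH+:2](C)/[C:9]([S-])=[N:6]/c1ccccc1.[OH2:7]>>C[N:2](C)[C:9](=S)[NH:6]c1ccccc1.[OH2:7]`. What can you read off this? N2 carries H2 and a formal positive charge, the sulfur carries a formal negative charge, and N6-C9 is drawn as a double bond. On the right both formal charges are gone, N6 carries the former H7, and the water holds H2. Two bonds break, H2-N2 and O7-H7, and two form, H2-O7 and N6-H7, while N6-C9 drops to a single bond and the bond from C9 to the sulfur rises to a double bond.

As drawn, from left to right, this step is a proton transfer step of an addition of a nitrogen nucleophile to a heterocumulene (the proton moves in the zwitterion over one relay molecule).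

So what would you expect from the structures alone? The forecaster reasoned that the bond to H2 would tie up the lone pair of N2 in the reactant. It expected that lone pair to delocalise into the thiocarbonyl group of the product. The forecaster argued that a charge-separated species collapsing into a neutral conjugated one should release energy. It thought that the polar medium would stabilise the reactant only in part.

And the barrier? The forecaster reasoned that the proton on N2 should be acidic and that N6 should be a good acceptor. It judged that the water bridge would make the geometry comfortable. It assumed that the attraction between the two molecules should reduce the climb counted from the separated molecules.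

How high is the climb, then? The level is ωB97M-V/def2-TZVP//B3LYP-D3(BJ)/ma-def2-SVP (with p functions on hydrogen) in a conductor-like polarizable continuum model of water and the energies are given in electronic energy, unless something else is named; a barrier is counted from the separated molecules; the geometries were optimised in that medium too. The calculation places the saddle point at a barrier of 7.4 kcal/mol in electronic energy above the separated molecules at ωB97M-V/def2-TZVP//B3LYP-D3(BJ)/ma-def2-SVP (with p functions on hydrogen) in a conductor-like polarizable continuum model of water. The blind forecast of 7.0 kcal/mol for the barrier in electronic energy above the separated molecules at ωB97M-V/def2-TZVP//B3LYP-D3(BJ)/ma-def2-SVP (with p functions on hydrogen) in a conductor-like polarizable continuum model of water came out 0.4 kcal/mol too low, which counts as a hit.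

Now let the nuclei vibrate. Zero-point energy brings you to a barrier of 6.2 kcal/mol in electronic energy with zero-point energy above the separated molecules at ωB97M-V/def2-TZVP//B3LYP-D3(BJ)/ma-def2-SVP (with p functions on hydrogen) in a conductor-like polarizable continuum model of water. With enthalpy you reach a barrier of 4.8 kcal/mol in enthalpy above the separated molecules at ωB97M-V/def2-TZVP//B3LYP-D3(BJ)/ma-def2-SVP (with p functions on hydrogen) in a conductor-like polarizable continuum model of water.

What comes next? The free energy of activation is the Gibbs energy of the saddle point minus that of the separated molecules, the quantity that enters a rate expression. The harmonic treatment yields a barrier of 17.0 kcal/mol in free energy (harmonic, 1 atm) above the separated molecules at ωB97M-V/def2-TZVP//B3LYP-D3(BJ)/ma-def2-SVP (with p functions on hydrogen) in a conductor-like polarizable continuum model of water. Treat the low modes after Grimme and you have a barrier of 16.6 kcal/mol in free energy (low modes after Grimme, 1 atm) above the separated molecules at ωB97M-V/def2-TZVP//B3LYP-D3(BJ)/ma-def2-SVP (with p functions on hydrogen) in a conductor-like polarizable continuum model of water. Change the standard state in the harmonic treatment and you find a barrier of 15.1 kcal/mol in free energy (harmonic, 1 M) above the separated molecules at ωB97M-V/def2-TZVP//B3LYP-D3(BJ)/ma-def2-SVP (with p functions on hydrogen) in a conductor-like polarizable continuum model of water. Use the low modes after Grimme at that same standard state and you arrive at a barrier of 14.7 kcal/mol in free energy (low modes after Grimme, 1 M) above the separated molecules at ωB97M-V/def2-TZVP//B3LYP-D3(BJ)/ma-def2-SVP (with p functions on hydrogen) in a conductor-like polarizable continuum model of water.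

Where does the step lead? The step has a -12.0 kcal/mol reaction energy in electronic energy between the minima at the two ends of the path at B3LYP-D3(BJ)/ma-def2-SVP (with p functions on hydrogen) in a conductor-like polarizable continuum model of water. The calculation adds a -12.0 kcal/mol reaction energy in electronic energy between the minima at the two ends of the path at ωB97M-V/def2-TZVP//B3LYP-D3(BJ)/ma-def2-SVP (with p functions on hydrogen) in a conductor-like polarizable continuum model of water. It also gives a -12.9 kcal/mol reaction energy in electronic energy between the separate, relaxed molecules of the two sides at ωB97M-V/def2-TZVP//B3LYP-D3(BJ)/ma-def2-SVP (with p functions on hydrogen) in a conductor-like polarizable continuum model of water. The blind forecast of -20.0 kcal/mol for the reaction energy in electronic energy between the separate, relaxed molecules of the two sides at ωB97M-V/def2-TZVP//B3LYP-D3(BJ)/ma-def2-SVP (with p functions on hydrogen) in a conductor-like polarizable continuum model of water came out 7.1 kcal/mol too low.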